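`CCOC(=O)[C@@H:2](C)[c:3]1[n:1][o:8][c:7](=O)[o:5]1>>CCOC(=O)[C@@H:2](C)[N:1]=[C:3]=[O:5].O=[C:7]=[O:8]`

`CC[C@@H:2](C)[c:3]1[n:1][o:8][c:7](=O)[o:5]1>>CC[C@@H:2](C)[N:1]=[C:3]=[O:5].O=[C:7]=[O:8]`

As drawn, from left to right, either reaction is a loss of carbon dioxide from a dioxazolone to an isocyanate (the Lossen type).

The single change between the two structures lies at C2: the ethoxycarbonyl member has an ethoxycarbonyl group on this carbon, the ethyl member an ethyl group, and the rest of the drawing is the same. Each reactant is a five-membered dioxazolone ring with one exocyclic carbonyl oxygen. The ring runs through C3, N1, O8, C7 and O5, and the carbonyl oxygen stands on C7. Outside the ring, C3 carries C2, which also bears a methyl group and a hydrogen. In both members, C2-N1 forms and C2-C3 breaks. The changed group thus stands directly on a reacting atom: C2 is the carbon at which one bond forms and another breaks. N1-O8 breaks and C7-O5 breaks, which opens the ring into two fragments. C3-O5 rises to a double bond, and O8-C7 rises to a double bond. The products of each member are carbon dioxide, built from C7, O8 and the carbonyl oxygen, and an isocyanate, in which the chain of N1, C3 and O5 is attached through N1 to C2. The isocyanate retains the ethoxycarbonyl or ethyl group on C2.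

The kind of energy and the level stay the same throughout: electronic energy, at B3LYP-D3(BJ)/def2-SVP; no lower barrier is named where the two lie within 1.0 kcal/mol; a barrier means, for both members, the height above the reactant at its lowest located minimum; the geometries come from the gas phase for both media. The ethoxycarbonyl member's barrier stands at 37.8 kcal/mol and the ethyl member's at 36.8 kcal/mol in the gas phase: 1.0 kcal/mol apart, and so too close to call. In a conductor-like polarizable continuum model of acetonitrile, the ethoxycarbonyl member has a barrier of 38.8 kcal/mol and the ethyl member one of 37.7 kcal/mol: the ethyl member has the lower one, by 1.1 kcal/mol. The ethoxycarbonyl member's barrier moves by +1.0 kcal/mol from the gas phase to the conductor-like model of acetonitrile, the ethyl member's by +0.9 kcal/mol; taken as the ethyl member's barrier less the ethoxycarbonyl member's, the gap is -1.0 kcal/mol in the gas phase and -1.1 kcal/mol in the conductor-like model of acetonitrile, a move of 0.1 kcal/mol. With 269 pairs of 190 reactions of this class counted, a single barrier moves by a median of 0.7 kcal/mol, the gap of a pair by a median of 0.4 kcal/mol, signs left aside; eight of ten gaps keep within 0.9 kcal/mol; of the 63 pairs whose gap is called in the gas phase, the order is kept in the conductor-like model of acetonitrile by 51, turned round by none and too close to call for 12; this pair is among those counted. When a further pair of the class is taken up, carry the gap over from the gas phase to the conductor-like model of acetonitrile unchanged and allow 0.9 kcal/mol, which covers eight cases of ten; the barriers themselves move somewhat further: 0.7 kcal/mol in the median against 0.4 kcal/mol, less than twice as far; how true the continuum model is lies outside these numbers. For this pair the gap's move is 0.1 kcal/mol: within the 0.9 kcal/mol of eight in ten; and an order that cannot be called in the gas phase is called in the conductor-like model of acetonitrile: the lower barrier is the ethyl member's.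

How often such an estimate holds was counted on some computed cases of the class; for further cases it may hold less often.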